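Picture yourself with nothing but the drawing of `[H]/N=[CH:9]/[CH:8](C)[C:4](=[O:3])[NH2:7]` and the two fragments it has to become, `C[CH:8]=[C:4]=[O:3]` and `[H]/N=[CH:9]/[NH2:7]`. What would strike you at once? The forecaster thought of a small ring of reacting atoms, made of C4, N7, C9 and C8. The forecaster reasoned that a reorganisation squeezed into such a ring should be disfavoured by its orbitals, so the climb would be a costly one. It reasoned that the amide nitrogen should be a poor leaving group, since its lone pair was thought to be shared with the carbonyl group. To the forecaster the substituents would give no real help, and the methyl group on C8 was expected to steady the growing ketene end only slightly.

Let me remind you what the drawing itself demands. N7 starts on C4 and ends on C9, so N7-C9 forms. C4-N7 breaks, and C8-C9 breaks as well. What is left of the carbon chain is the ketene fragment, and N7 leaves with C9 in the other fragment.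

Where on the path would you put the saddle point? The forecaster judged that the products should lie above the reactant, and it reasoned that the transition state should therefore look like them. It expected the amide carbon-nitrogen bond to be largely gone at that point, and it expected the new nitrogen-carbon bond to be substantially made. On the height of the climb, the forecaster argued that a value usual for four-centre reorganisations of unactivated amides should apply.

Now we open the calculation, and we begin with geometry. Take the new bond. In the optimised saddle point you find N7-C9 at 1.61 Å at the transition state, and for reference the fragment it ends up in has N7-C9 at 1.37 Å at the product end of the path. The blind forecast of 1.70 Å for N7-C9 at the transition state came out 0.09 Å too long, which counts as a hit.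

What about the amide bond that has to go? It starts out with C4-N7 at 1.35 Å at the reactant end of the path. At the top of the path the structure has C4-N7 at 1.55 Å at the transition state. On that distance, the forecast of 1.90 Å for C4-N7 came out 0.35 Å too long.

The third bond of the set is the carbon-carbon one. The computed path takes it from C8-C9 at 1.51 Å at the reactant end of the path to C8-C9 at 1.86 Å at the transition state.

Lengths are one way to look at a bond; how much bonding is left is another. A word on terms before we go on: by bond order is meant the Wiberg bond order in the IAO basis, by charge the IAO charge. With that settled, the saddle point carries a bond order of 0.73 for N7-C9 at the transition state and a bond order of 0.78 for C4-N7. For the carbon-carbon bond against the amide bond, the bond order of C8-C9 at the transition state, 0.59, is smaller than that of C4-N7, 0.78.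

How far has each bond come on its own journey? N7-C9 stands at 61% of its change in bond order at the transition state. C8-C9 stands at 42% of its change in bond order, and C4-N7 stands at 39% of its change in bond order. Over the whole set, the three forming and breaking bonds have made 47% of their change in bond order on average. That brings us to the question of where the saddle point sits. The blind forecast that the transition state would be late does not hold: the transition state is central.

One more look at the course of events, and then the energy. The path runs in one stage, and along the path C4-N7 lags behind N7-C9.

Finally, how high is the climb? You need the convention for that: the level is B3LYP-D3(BJ)/def2-SVP in the gas phase and the energies are given in electronic energy, unless something else is named; a barrier is counted from the minimum at the reactant end of the path. The two ends of the path are separated by a reaction energy in electronic energy between the minima at the two ends of the path at B3LYP-D3(BJ)/def2-SVP in the gas phase that comes to 33.0 kcal/mol. Between them the molecule has to pass over a 78.5 kcal/mol barrier in electronic energy above the minimum at the reactant end of the path at B3LYP-D3(BJ)/def2-SVP in the gas phase. Set against this number, the blind forecast of 56.0 kcal/mol for the barrier in electronic energy above the minimum at the reactant end of the path at B3LYP-D3(BJ)/def2-SVP in the gas phase came out 22.5 kcal/mol too low.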